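Two bonds are what I look at in `CC1(C=O)CC[C:3](=[O+:8][O-:4])CC1>>CC1(C=O)CC[C:3]2(CC1)[O:8][O:4]2`. C3-O4 forms, and C3-O8 drops to a single bond. The step drawn here, read from left to right, is a closure of a carbonyl oxide to a dioxirane.

Reading the drawing the way I read any scheme, the left side has a carbon with a double bond to O8, and O8 carries a plus charge and O4 a minus charge. On the right both formal charges are gone, and C3 holds both oxygens. The product has a three-membered ring of one carbon and two oxygens, joined in spiro fashion to a six-membered carbon ring. The methyl group and the aldehyde group share one ring carbon, and they are drawn the same on both sides.

The saddle point and the minima on both sides were optimised at B3LYP-D3(BJ)/def2-SVP, and every other level here is a single point on those structures. How high is the barrier to this closure? And if I pick another level for the same structures, how much does my number change?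

Unless something else is named, barriers are counted from the reactant at its lowest located minimum and given in electronic energy, in the gas phase, at B3LYP-D3(BJ)/def2-SVP.

I want the shifts before the values. To begin with, with B3LYP-D3(BJ)/def2-SVP as the reference, B3LYP-D3(BJ)/def2-TZVP//B3LYP-D3(BJ)/def2-SVP moves the barrier, counted from the reactant at its lowest located minimum, by no more than 1.0 kcal/mol, in electronic energy in the gas phase: the two values count as about the same.

Three of the remaining levels share a functional and differ in basis set, and I take them one at a time. For the first of them, with B3LYP-D3(BJ)/def2-SVP as the reference, M06-2X/6-311+G(d,p)//B3LYP-D3(BJ)/def2-SVP moves the barrier, counted from the reactant at its lowest located minimum, by no more than 0.1 kcal/mol, in electronic energy in the gas phase: the two values count as about the same. On to the second, where from B3LYP-D3(BJ)/def2-SVP to M06-2X/6-31G(d)//B3LYP-D3(BJ)/def2-SVP the barrier, counted from the reactant at its lowest located minimum, moves by 0.0 kcal/mol: the two values count as about the same; both barriers are in electronic energy in the gas phase. For the third, with B3LYP-D3(BJ)/def2-SVP as the reference, M06-2X/def2-TZVP//B3LYP-D3(BJ)/def2-SVP moves the barrier, counted from the reactant at its lowest located minimum, by no more than 0.1 kcal/mol, in electronic energy in the gas phase: the two values count as about the same.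

One level remains, and it carries a functional of its own. Here, from B3LYP-D3(BJ)/def2-SVP to PBE0-D3(BJ)/def2-TZVP//B3LYP-D3(BJ)/def2-SVP the barrier, counted from the reactant at its lowest located minimum, moves by 0.0 kcal/mol: the two values count as about the same; both barriers are in electronic energy in the gas phase.

Now the values I can write beside the drawing, in the same order. Keeping the structures of the saddle point and of the minima on both sides as B3LYP-D3(BJ)/def2-SVP gave them, the barrier in electronic energy above the reactant at its lowest located minimum in the gas phase is 21.8 kcal/mol at B3LYP-D3(BJ)/def2-SVP, 20.8 kcal/mol at B3LYP-D3(BJ)/def2-TZVP, 21.9 kcal/mol at M06-2X/6-311+G(d,p), 21.8 kcal/mol at M06-2X/6-31G(d), 21.7 kcal/mol at M06-2X/def2-TZVP and 21.8 kcal/mol at PBE0-D3(BJ)/def2-TZVP.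

The step as a whole has its own number at each level, and that is what I check next on the same structures. The calculation has a -21.0 kcal/mol reaction energy in electronic energy between the reactant and the product, each at its lowest located minimum at B3LYP-D3(BJ)/def2-SVP in the gas phase, and next to it stands a -19.0 kcal/mol reaction energy in electronic energy between the reactant and the product, each at its lowest located minimum at B3LYP-D3(BJ)/def2-TZVP//B3LYP-D3(BJ)/def2-SVP in the gas phase. The three single points with the shared functional give a -26.5 kcal/mol reaction energy in electronic energy between the reactant and the product, each at its lowest located minimum at M06-2X/6-311+G(d,p)//B3LYP-D3(BJ)/def2-SVP in the gas phase, a -29.8 kcal/mol reaction energy in electronic energy between the reactant and the product, each at its lowest located minimum at M06-2X/6-31G(d)//B3LYP-D3(BJ)/def2-SVP in the gas phase and a -27.1 kcal/mol reaction energy in electronic energy between the reactant and the product, each at its lowest located minimum at M06-2X/def2-TZVP//B3LYP-D3(BJ)/def2-SVP in the gas phase. The remaining level gives a -22.9 kcal/mol reaction energy in electronic energy between the reactant and the product, each at its lowest located minimum at PBE0-D3(BJ)/def2-TZVP//B3LYP-D3(BJ)/def2-SVP in the gas phase.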